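What sits on and next to the reacting atoms of this step? The reaction as drawn is `C[N:6]([C:3](c1cccc([N+](=O)[O-])c1)=[O:5])[SiH:9](C)C>>C/[N:6]=[C:3](\c1cccc([N+](=O)[O-])c1)[O:5][SiH:9](C)C`.

As drawn, from left to right, this step is a 1,3-shift of a silyl group from nitrogen to oxygen.

What is the reactant, and what does its nitrogen carry? The reactant is an amide. Its nitrogen, N6, bears three groups: a methyl group, the carbonyl carbon C3 and a dimethylsilyl group attached through Si9. N6 carries no hydrogen.

What stands on the carbonyl carbon? C3 has a double bond to O5 and a single bond to N6. Its third neighbour is a phenyl ring, and that ring carries a nitro group meta to C3. The ring and the nitro group are drawn the same on both sides of the arrow.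

What stands on silicon and on oxygen? Si9 bears one hydrogen and two methyl groups in addition to N6, and all three stay on it across the step. In the reactant, O5 is bonded to C3 alone.

Which bonds change? The Si9-N6 bond breaks, and the new Si9-O5 bond forms. The C3-O5 bond drops to a single bond, and the N6-C3 bond rises to a double bond. These four bonds link the four atoms Si9, N6, C3 and O5, and no other bond changes.

What is new in the product? It is a silyl imidate: O5 now bears the dimethylsilyl group, C3 has a double bond to N6, and N6 bears its methyl group and no silicon.

Electronic energies in the gas phase, barriers from the reactant at its lowest located minimum; both levels on geometries from B3LYP-D3(BJ)/def2-SVP.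

This step's barrier reads 14.9 kcal/mol at B3LYP-D3(BJ)/def2-SVP and 13.4 kcal/mol at ωB97M-V/def2-TZVP, a move by -1.5 kcal/mol. Its class, 92 steps computed alike, has a median of -2.1 kcal/mol for that change, with eight of ten from -3.6 kcal/mol to -1.5 kcal/mol: this step lies at the upper edge of that span. A next step of this class computed alike: its barrier at B3LYP-D3(BJ)/def2-SVP plus the class's median, give or take 1.5 kcal/mol, is what to expect at ωB97M-V/def2-TZVP: it held in eight of ten or more of these steps. This step's own sum, 12.8 kcal/mol, misses its barrier at ωB97M-V/def2-TZVP by 0.6 kcal/mol: within the allowance; without the median added the miss is 1.5 kcal/mol; this step is itself among the 92 steps counted.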